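`COC(=O)C[C@H:6](C)[C:2](=O)[CH:8]=[N+:5]=[N-:9]>>COC(=O)C[C@H:6](C)[CH:8]=[C:2]=O.[N:5]#[N:9]`

`C[C@@H:6](C1OCCO1)[C:2](=O)[CH:8]=[N+:5]=[N-:9]>>C[C@@H:6](C1OCCO1)[CH:8]=[C:2]=O.[N:5]#[N:9]`

The two reactions shown share their class: either one, taken from left to right as drawn, is a Wolff rearrangement.

The single change between the two structures is the group on C6: a (methoxycarbonyl)methyl group in the (methoxycarbonyl)methyl member, a 1,3-dioxolan-2-yl group in the 1,3-dioxolan-2-yl member. On the left-hand side of each reaction stands one molecule, a diazo ketone: the carbonyl carbon C2 is bonded to C6 and to C8, and C8 carries the diazo unit, N5 and N9. On the right-hand side stand two molecules, a ketene and dinitrogen. In the ketene, C8 is bonded to C6 and to C2, and C2 carries the oxygen. The bond changes are the same in both reactions. C6-C8 forms. C6-C2 breaks. C8-N5 breaks. C2-C8 rises to a double bond. N5-N9, double in the diazo unit as drawn, is a triple bond in dinitrogen. The changed group stands directly on C6 on both sides, an atom whose bonds change: beside C2 on the left-hand side, beside C8 on the right-hand side. In the (methoxycarbonyl)methyl member, a methylene carbon is the atom on C6, and the ester group lies further off. In the 1,3-dioxolan-2-yl member, the ring carbon between the two oxygens is the atom on C6. That ring has five atoms.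

The four reaction energies are electronic energies, computed at B3LYP-D3(BJ)/def2-SVP; for both members the reaction energy is taken between the separate, relaxed molecules of the two sides, right-hand side less left-hand side; lower means further towards the negative; at 1.0 kcal/mol or less apart, two reaction energies are too close to call; in the solvent model no structure is relaxed again: reactants and products stand as optimised in the gas phase.

Taken in the gas phase, the reaction energy is -20.9 kcal/mol in the (methoxycarbonyl)methyl member's case and -23.1 kcal/mol in the 1,3-dioxolan-2-yl member's, so that the 1,3-dioxolan-2-yl member lies 2.2 kcal/mol lower.

The reaction energies in a conductor-like polarizable continuum model of acetonitrile are -18.6 kcal/mol (the (methoxycarbonyl)methyl member) and -20.6 kcal/mol (the 1,3-dioxolan-2-yl member): the 1,3-dioxolan-2-yl member is lower in reaction energy by 2.0 kcal/mol.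

The difference, the 1,3-dioxolan-2-yl member's reaction energy less the (methoxycarbonyl)methyl member's, is itself a reaction energy: that of a formal exchange, the 1,3-dioxolan-2-yl member's reaction run forwards and the (methoxycarbonyl)methyl member's run backwards.

Between the gas phase and the conductor-like model of acetonitrile the shifts in reaction energy are +2.3 kcal/mol for the (methoxycarbonyl)methyl member, +2.5 kcal/mol for the 1,3-dioxolan-2-yl member; that takes the difference from -2.2 kcal/mol to -2.0 kcal/mol: a change of 0.2 kcal/mol.

Within the class (135 counted pairs from 108 reactions), 0.6 kcal/mol is the median size of a difference's change, 2.5 kcal/mol that of a reaction energy's shift; in eight pairs out of ten the change is 1.0 kcal/mol or less; 63 pairs can be ranked in the gas phase, and in the conductor-like model of acetonitrile the ranking is unchanged in 50, reversed in none and lost, as too close, in 13; this pair is part of that count.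

Looking ahead to the next pair of this class, the difference in the gas phase is kept as the estimate in the conductor-like model of acetonitrile, with 1.0 kcal/mol either way covering eight cases out of ten; the ranking is kept in 50 of 63 ranked pairs; the 0.6 kcal/mol of a difference compares with 2.5 kcal/mol for a reaction energy on its own: at least double; the accuracy of the continuum model is not what these counts test.

The rule, applied to this pair, misses by 0.2 kcal/mol, within the 1.0 kcal/mol allowed; and the 1,3-dioxolan-2-yl member keeps the lower reaction energy from the gas phase to the conductor-like model of acetonitrile.

How often such an estimate holds was counted on some computed cases of the class; for further cases it may hold less often.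

The gas-phase reaction energies are better taken from ωB97M-V/def2-TZVP, which on the same geometries gives -31.8 kcal/mol for the (methoxycarbonyl)methyl member and -35.0 kcal/mol for the 1,3-dioxolan-2-yl member.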